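`O=C(C(F)(F)F)[C:4]1=[C:10](C(F)(F)F)[O:8][C:5](=[O:3])[C:1]1=[O:7]>>[O+:3]#[C-:5].O=C(C(F)(F)F)[C:4]([C:10](C(F)(F)F)=[O:8])=[C:1]=[O:7]`

`CC[C:4]1=[C:10](C(F)(F)F)[O:8][C:5](=[O:3])[C:1]1=[O:7]>>CC[C:4]([C:10](C(F)(F)F)=[O:8])=[C:1]=[O:7].[C-:5]#[O+:3]`

The two reactions drawn here belong to one class: read from left to right, each is a loss of carbon monoxide from a furan-2,3-dione to an alpha-oxoketene.

A single group separates the two structures: C4 carries a trifluoroacetyl group in the trifluoroacetyl member and an ethyl group in the ethyl member. Each reactant is a five-membered ring of four carbons and one oxygen. Going round the ring from the varied position, C4 is double-bonded to C10, which bears a trifluoromethyl group; C10 is bonded to the ring oxygen O8; O8 is bonded to C5, a carbonyl carbon with its oxygen O3; C5 is bonded to C1, a second carbonyl carbon with its oxygen O7; and C1 is bonded back to C4. In both members the same two bonds break, O8-C5 and C5-C1, and no new bond forms between atoms that were apart. C5 leaves with O3 as carbon monoxide, and the ring is open. In the carbon monoxide, C5-O3 rises to a triple bond; on the remaining fragment, O8-C10 rises to a double bond, C4-C10 drops to a single bond, and C1-C4 rises to a double bond. The varied group stands on neither of the bonds that break: C4 is bonded directly to C1, an end of C5-C1, and it keeps its substituent. The products are carbon monoxide and the ketene, in which C1 carries O7 and is double-bonded to C4, and C4 carries C10, now the carbonyl carbon of a trifluoroacetyl group, alongside the varied group. In the trifluoroacetyl member, C4 of the ketene bears two trifluoroacetyl groups; in the ethyl member, it bears one trifluoroacetyl group and the ethyl group.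

Which barrier is the lower is said only for gaps over 1.0 kcal/mol; both levels use one set of geometries, optimised at B3LYP-D3(BJ)/def2-SVP; every barrier below is an electronic energy in the gas phase; the two barriers have the same kind of zero: the reactant at its lowest located minimum.

At B3LYP-D3(BJ)/def2-SVP one finds a barrier of 23.7 kcal/mol for the trifluoroacetyl member and of 28.4 kcal/mol for the ethyl member: the two lie 4.7 kcal/mol apart, and the trifluoroacetyl member has the lower barrier.

At ωB97M-V/def2-TZVP, the trifluoroacetyl member has a barrier of 22.7 kcal/mol and the ethyl member one of 28.5 kcal/mol: the trifluoroacetyl member has the lower barrier, by 5.8 kcal/mol.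

The barriers move by -1.0 kcal/mol for the trifluoroacetyl member and by +0.1 kcal/mol for the ethyl member between B3LYP-D3(BJ)/def2-SVP and ωB97M-V/def2-TZVP; the gap between the two, counted as the ethyl member's barrier less the trifluoroacetyl member's, changes from +4.7 kcal/mol to +5.8 kcal/mol, by 1.1 kcal/mol.

With 391 pairs of 284 reactions of this class counted, barriers move by 0.7 kcal/mol in the median, gaps by 0.5 kcal/mol, each taken without its sign; in eight of ten pairs the gap moves by 1.9 kcal/mol at most; of the 226 pairs whose gap is called at B3LYP-D3(BJ)/def2-SVP, the order at ωB97M-V/def2-TZVP is the same in 198, the reverse in 2 and too close to call in 26; this pair is among those counted.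

When a further pair of the class is taken up, what the gap is at B3LYP-D3(BJ)/def2-SVP serves as the estimate at ωB97M-V/def2-TZVP, and eight of ten stay within 1.9 kcal/mol of that; against a gap's 0.5 kcal/mol, a barrier's own median move is 0.7 kcal/mol: more, but not twice as much; these numbers are on the change of level alone, not on how true either level is.

This pair's gap moves by 1.1 kcal/mol, within the allowance of 1.9 kcal/mol; and the order stands: the lower barrier is the trifluoroacetyl member's at B3LYP-D3(BJ)/def2-SVP and at ωB97M-V/def2-TZVP.

How often such an estimate holds was counted on some computed cases of the class; for further cases it may hold less often.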